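Which groups sit on the reacting atoms in `C[Se@:6](=[O:3])[C:8](C)(C)[CH2:4]C1CCC1>>C[Se:6][OH:3].C[C:8](C)=[CH:4]C1CCC1`?

As drawn, from left to right, this step is a selenoxide syn elimination.

The reactant is a selenoxide. Se6 carries a methyl group, the oxygen O3 and the carbon C8. C8 carries two methyl groups besides Se6 and C4. C4 carries a cyclobutyl group, the hydrogen H4 and a second hydrogen.

Which bonds change between these atoms? H4 passes from C4 to O3: H4-C4 breaks and H4-O3 forms. C8-Se6 breaks as well, and C4-C8 rises to a double bond. The selenium-oxygen bond is drawn double on the left and single on the right.

What stands on the right of the arrow? There are two molecules. One is `C[Se:6][OH:3]`, a selenenic acid in which Se6 holds the methyl group and O3, and O3 holds the former H4. The other is the alkene `C[C:8](C)=[CH:4]C1CCC1`, with two methyl groups on C8 and with the cyclobutyl group and one hydrogen on C4.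

All barriers rest on electronic energies from B3LYP-D3(BJ)/def2-SVP; no structure was relaxed in a solvent model: each such model acts on the gas-phase geometries as they are; the zero of every barrier is the reactant at its lowest located minimum. In the gas phase this step's barrier is 17.2 kcal/mol; in a conductor-like polarizable continuum model of acetonitrile it is 19.4 kcal/mol: the change of medium shifts the barrier by +2.2 kcal/mol. In the class as counted, 134 steps, the shifts centre on a median of +2.1 kcal/mol, with eight of ten inside +0.8 kcal/mol to +3.0 kcal/mol; this step is one of the counted; it lies within that span. If a further step of this class is in question, to get the barrier in the conductor-like model of acetonitrile, add 2.1 kcal/mol to the one in the gas phase, the margin being 1.3 kcal/mol, the farthest that the span runs from its median; the margin speaks of the shift alone and leaves open whether the continuum model is right; more than half of the median shift is margin here (1.3 kcal/mol of 2.1 kcal/mol): the direction carries to a further step, the size much less so. With this step's own numbers the rule reads 17.2 kcal/mol plus 2.1 kcal/mol, or 19.3 kcal/mol, and the calculation in the conductor-like model of acetonitrile has 19.4 kcal/mol, and that leaves 0.1 kcal/mol, inside the margin; had nothing been added, 2.2 kcal/mol would lie between the two. B3LYP-D3(BJ)/def2-SVP puts this step's gas-phase barrier too low: on the same geometries ωB97M-V/def2-TZVP gives 25.3 kcal/mol.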